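In `COC(=O)[C:6](C)=[N+:2]=[N-:4]`, the carbon C6 bears a methyl group and a methyl ester group, and a double bond joins it to the positively charged N2, with the negatively charged N4 at the end of the chain. In `C1COC(C[C:1]#[CH:8])O1`, the alkyne carbon C1 bears a methylene group that leads to a dioxolane ring, while the alkyne carbon C8 bears a hydrogen. The step as drawn is `COC(=O)[C:6](C)=[N+:2]=[N-:4].C1COC(C[C:1]#[CH:8])O1>>COC(=O)[C@@:6]1(C)[N:2]=[N:4][CH:8]=[C:1]1CC1OCCO1`. As drawn, from left to right, this step is a 1,3-dipolar cycloaddition of a diazo compound to an alkyne. Two bonds form, C6-C1 and N4-C8, and C6-N2 drops to a single bond. The product ring closes through C6, N2, N4, C8 and C1, and C6 keeps both the methyl and the ester group.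

From these structures the forecaster reasoned that the ester on C6 would spread the negative charge of the dipole and make the diazo compound less nucleophilic. The forecaster thought that the methyl group would hinder the approach at that carbon. It reasoned that an alkyne with a plain alkyl substituent would offer no especially strong frontier interaction to the dipole. The cost of distorting the alkyne and bending the diazo unit was expected to remain in the barrier. For the overall change, the forecaster expected the exchange of one pi bond of the alkyne and one of the diazo unit for two new sigma bonds to be favourable. It reasoned that the new ring and the lost conjugation between ester and dipole should reduce that gain.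

The height of the saddle point can be quoted in several ways, so the convention comes first. Unless something else is named, an energy here is an electronic energy at ωB97M-V/def2-TZVP on geometries from B3LYP-D3(BJ)/def2-SVP in the gas phase and a barrier is counted from the separated molecules. On that footing the calculation finds a barrier of 16.4 kcal/mol at ωB97M-V/def2-TZVP//B3LYP-D3(BJ)/def2-SVP in the gas phase, in electronic energy, above the separated molecules. The blind forecast of 21.0 kcal/mol for the barrier in electronic energy above the separated molecules at ωB97M-V/def2-TZVP//B3LYP-D3(BJ)/def2-SVP in the gas phase was 4.6 kcal/mol too high.

The same structures can be carried to other levels. One set of structures, the saddle point and the minima on both sides as optimised at B3LYP-D3(BJ)/def2-SVP, gives a barrier in electronic energy above the separated molecules in the gas phase of 10.9 kcal/mol at B3LYP-D3(BJ)/def2-SVP, 13.5 kcal/mol at M06-2X/6-31G(d), 18.6 kcal/mol at M06-2X/def2-TZVP, 16.9 kcal/mol at ωB97X-D/6-311+G(d,p) and 16.4 kcal/mol at ωB97M-V/def2-TZVP. Each of these can be set against the geometry's own level. First, in electronic energy in the gas phase, the change from B3LYP-D3(BJ)/def2-SVP to M06-2X/6-31G(d)//B3LYP-D3(BJ)/def2-SVP raises the barrier, counted from the separated molecules, by 2.6 kcal/mol. Next, in electronic energy in the gas phase, the change from B3LYP-D3(BJ)/def2-SVP to M06-2X/def2-TZVP//B3LYP-D3(BJ)/def2-SVP raises the barrier, counted from the separated molecules, by 7.7 kcal/mol. Then, in electronic energy in the gas phase, the change from B3LYP-D3(BJ)/def2-SVP to ωB97X-D/6-311+G(d,p)//B3LYP-D3(BJ)/def2-SVP raises the barrier, counted from the separated molecules, by 6.0 kcal/mol.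

Continuum solvent enters last. The barrier, counted from the separated molecules, rises by 3.3 kcal/mol on the way from the gas phase into a conductor-like polarizable continuum model of acetonitrile, at B3LYP-D3(BJ)/def2-SVP, in electronic energy, and the barrier, counted from the separated molecules, rises by 3.1 kcal/mol on the way from the gas phase into the SMD (solvation model based on density) continuum model of acetonitrile, at B3LYP-D3(BJ)/def2-SVP, in electronic energy. For the other solvent, the barrier, counted from the separated molecules, rises by 1.9 kcal/mol on the way from the gas phase into a conductor-like polarizable continuum model of toluene, at B3LYP-D3(BJ)/def2-SVP, in electronic energy, and the barrier, counted from the separated molecules, rises by 2.1 kcal/mol on the way from the gas phase into the SMD (solvation model based on density) continuum model of toluene, at B3LYP-D3(BJ)/def2-SVP, in electronic energy.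

The path ends on a reaction energy of -42.9 kcal/mol at ωB97M-V/def2-TZVP//B3LYP-D3(BJ)/def2-SVP in the gas phase, in electronic energy, between the minima at the two ends of the path. The same path carries a reaction energy of -38.2 kcal/mol at B3LYP-D3(BJ)/def2-SVP in the gas phase, in electronic energy, between the minima at the two ends of the path. The step also has a reaction energy of -50.6 kcal/mol at ωB97M-V/def2-TZVP//B3LYP-D3(BJ)/def2-SVP in the gas phase, in electronic energy, between the separate, relaxed molecules of the two sides. The blind forecast of -43.0 kcal/mol for the reaction energy in electronic energy between the separate, relaxed molecules of the two sides at ωB97M-V/def2-TZVP//B3LYP-D3(BJ)/def2-SVP in the gas phase was 7.6 kcal/mol too high.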